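`c1cc(-c2ccoc2)[c:3]([N:1]=[N+:8]=[N-:7])[n:9]c1>>c1cc(-c2ccoc2)[c:3]2[n:1][n:8][n:7][n:9]2c1`

`CCc1ccc[n:9][c:3]1[N:1]=[N+:8]=[N-:7]>>CCc1ccc[n:9]2[c:3]1[n:1][n:8][n:7]2`

The two reactions shown share their class: either one, taken from left to right as drawn, is an azide-tetrazole ring closure.

The single change between the two structures is one group: a furan ring in the 3-furyl member, bonded through a carbon that carries no bond to oxygen, and an ethyl group in the ethyl member. On the left-hand side of each reaction stands a pyridine ring with an open azide chain of the three nitrogens N1, N8 and N7, bonded through N1 to the ring carbon C3, which is itself bonded to the ring nitrogen N9; N8 bears a formal positive charge and N7 a formal negative charge. On the right-hand side stands one fused molecule, a five-membered tetrazole ring sharing two atoms with the six-membered ring. Those shared atoms are C3 and N9, and the formal charges on N8 and N7 are absent there. The right-hand side has one bond that the left-hand side lacks, N9-N7, and as drawn no bond is gone. On both sides the changed group stands on the ring carbon next to C3, two bonds from N9, an end of the new bond.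

Two reaction energies within 1.0 kcal/mol of each other are too close to call; otherwise the more negative one is named as the lower; right-hand side less left-hand side, taken between the reactant and the product, each at its lowest located minimum: that is either member's reaction energy; the level B3LYP-D3(BJ)/def2-SVP and electronic energy are common to the four reaction energies; the four numbers rest on the structures optimised in the gas phase.

For the reaction energy in the gas phase the calculation returns -2.3 kcal/mol for the 3-furyl member and -0.3 kcal/mol for the ethyl member; the 3-furyl member's reaction energy is the lower of the two, by 2.0 kcal/mol.

The reaction energies in a conductor-like polarizable continuum model of acetonitrile are -7.1 kcal/mol (the 3-furyl member) and -5.9 kcal/mol (the ethyl member): the 3-furyl member is lower in reaction energy by 1.2 kcal/mol.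

Subtracting the 3-furyl member's reaction energy from the ethyl member's gives the energy of a formal exchange: the ethyl member's reaction forwards, the 3-furyl member's backwards.

The step from the gas phase to the conductor-like model of acetonitrile changes the reaction energy of the 3-furyl member by -4.8 kcal/mol and that of the ethyl member by -5.6 kcal/mol; that takes the difference from +2.0 kcal/mol to +1.2 kcal/mol: a change of 0.8 kcal/mol.

The count for this class covers 217 pairs built from 176 reactions: signs aside, the median is 5.8 kcal/mol for a reaction energy's shift and 0.4 kcal/mol for a difference's change, and 0.7 kcal/mol bounds the change in eight pairs out of ten; a lower member can be named in the gas phase in 57 pairs: in the conductor-like model of acetonitrile the same member is lower in 43, the other in none, and the call is too close in 14; this pair was itself counted.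

Looking ahead to the next pair of this class, take the difference in the conductor-like model of acetonitrile to be its value in the gas phase: within 0.7 kcal/mol of that value eight times out of ten; the ranking is kept in 43 of 57 ranked pairs; single reaction energies are shifted at least twice as much, 5.8 kcal/mol against 0.4 kcal/mol in the median; what is measured is the change of medium, not the error of the continuum model.

For this pair the rule is off by 0.8 kcal/mol, a miss outside the 0.7 kcal/mol that covers eight pairs in ten; the 3-furyl member stays the lower member, in the gas phase and in the conductor-like model of acetonitrile.

How often such an estimate holds was counted on some computed cases of the class; for further cases it may hold less often.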